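The bonds that change can be read from the drawn reaction `C=C[C:7](N)=[CH2:3].[H]/N=[N:6]\[NH2:5]>>[H]/N=[N:6]\[CH2:3][C:7](N)(C=C)[NH2:5]`. One partner is a butadiene that carries an amino group on an inner carbon; the other is a chain of three nitrogen atoms with one double bond and a terminal amino group. C7-N5 forms, C3-N6 forms and N5-N6 breaks, and the reacting atoms make a ring of four atoms at the transition state. Where the path begins, the two partners lie side by side in one complex.

The IAO charges on the labelled atoms, at B3LYP-D3(BJ)/def2-SVP, in e, each at the reactant end of the path, at the transition state and at the product end: C7 0.13, 0.26, 0.24; C3 -0.40, -0.18, -0.16; N6 0.01, -0.05, -0.07; N5 -0.38, -0.55, -0.56. N5 is the nitrogen of the amino group at the end of the nitrogen chain, and the largest shift toward negative charge among the labelled atoms on the way to the transition state is N5's: 0.17 e. C3 is the methylene end of the double bond whose other carbon bears the amino group; on the way to the transition state C3 has become more positive by 0.22 e: the largest such shift among the labelled atoms.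

Bond by bond, the Wiberg order (IAO basis, at B3LYP-D3(BJ)/def2-SVP) at the reactant end of the path, the transition state, the product end: C7-N5 0.00, 0.24, 0.97; C3-N6 0.00, 0.91, 1.01; N5-N6 1.21, 0.67, 0.00; C7-C3 1.70, 1.04, 0.95. C3-N6 joins the methylene carbon to the middle nitrogen of the chain, while C7-N5 brings the departing amino group to the carbon that already holds an amino group and a vinyl group; at the transition state C3-N6, which forms, has gone through 89% of its change in bond order, the most among the bonds that form or break, and C7-N5, which forms, through 25%, the least. A synchronicity of 1 would mean that the bonds that form or break (C7-N5, C3-N6 and N5-N6) have all gone through the same share of their change in bond order at the transition state; it is 0.66, and the bonds that only change their order are not counted in it. Added up over the changing bonds that end at one atom, the Wiberg orders at the reactant end of the path, at the transition state and at the product end come to: N5 (C7-N5 and N5-N6): 1.21, 0.91, 0.97, at the transition state neither lowest nor highest by as much as 0.10; C3 (C3-N6 and C7-C3): 1.70, 1.95, 1.96, at the transition state neither lowest nor highest by as much as 0.10. For this exchange of the N5 amino group between N6 and C7 the calculation gives a barrier of 61.7 kcal/mol in electronic energy above the separated molecules at ωB97M-V/def2-TZVP//B3LYP-D3(BJ)/def2-SVP in the gas phase.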